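`C/[C:2](O)=[C:5](\C)N[C:3](N)=[O:6]`

What has to be known before a barrier is quoted for this step? The atoms come first. The bonds change among four atoms, C2, C5, C3 and O6, and at the saddle point these reacting atoms form a ring of four. The reactant is `C/[C:2](O)=[C:5](\C)N[C:3](N)=[O:6]`. In it C2 carries a hydroxyl group and a methyl group and is joined by a double bond to C5, which carries a methyl group and a nitrogen. That nitrogen leads on to C3, the carbonyl carbon, which holds O6 and an amino group. The product is `C[C:2]1(O)[O:6][C:3]2(N)N[C:5]21C`. To reach it, C3-C5 forms and C2-O6 forms. In the same step C2-C5 drops to a single bond and C3-O6 drops to a single bond.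

The next thing to know is where the geometries come from. The saddle point and the minima on both sides of it were optimised at B3LYP-D3(BJ)/def2-SVP. Every other level named below is a single point on those geometries. A convention is needed as well: unless something else is named, an energy here is an electronic energy at B3LYP-D3(BJ)/def2-SVP in the gas phase, and a barrier is counted from the minimum at the reactant end of the path.

How much does the barrier move when the level is changed, and in which direction? Take the change that keeps the basis set to begin with: in electronic energy in the gas phase, the change from B3LYP-D3(BJ)/def2-SVP to B3LYP/def2-SVP//B3LYP-D3(BJ)/def2-SVP moves the barrier, counted from the minimum at the reactant end of the path, by 0.1 kcal/mol, which counts as about the same. What of the two levels that carry a different basis set? For one of them, in electronic energy in the gas phase, the change from B3LYP-D3(BJ)/def2-SVP to M06-2X/def2-TZVP//B3LYP-D3(BJ)/def2-SVP lowers the barrier, counted from the minimum at the reactant end of the path, by 1.5 kcal/mol. For the other, in electronic energy in the gas phase, the change from B3LYP-D3(BJ)/def2-SVP to ωB97M-V/def2-TZVP//B3LYP-D3(BJ)/def2-SVP lowers the barrier, counted from the minimum at the reactant end of the path, by 3.1 kcal/mol.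

How high, then, does the saddle point stand at each level? By the calculation, the barrier in electronic energy above the minimum at the reactant end of the path in the gas phase, always with the saddle point and the minima on both sides as optimised at B3LYP-D3(BJ)/def2-SVP, comes to 82.6 kcal/mol at B3LYP-D3(BJ)/def2-SVP, 82.7 kcal/mol at B3LYP/def2-SVP, 81.0 kcal/mol at M06-2X/def2-TZVP and 79.5 kcal/mol at ωB97M-V/def2-TZVP.

One question is left: how far apart do the two ends of the path lie? At the geometry's own level the calculation gives a reaction energy of 56.3 kcal/mol in electronic energy between the minima at the two ends of the path at B3LYP-D3(BJ)/def2-SVP in the gas phase. The single point beside it gives a reaction energy of 55.8 kcal/mol in electronic energy between the minima at the two ends of the path at B3LYP/def2-SVP//B3LYP-D3(BJ)/def2-SVP in the gas phase. Next comes a reaction energy of 48.6 kcal/mol in electronic energy between the minima at the two ends of the path at M06-2X/def2-TZVP//B3LYP-D3(BJ)/def2-SVP in the gas phase. The remaining level gives a reaction energy of 48.4 kcal/mol in electronic energy between the minima at the two ends of the path at ωB97M-V/def2-TZVP//B3LYP-D3(BJ)/def2-SVP in the gas phase.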